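`C1CC1/[CH:6]=[CH:5]/[CH:3]=[CH2:2].N#C/[CH:4]=[CH:8]/Cl`

I start with the ring in which the bonds change. At the saddle point the reacting atoms form a ring of six: C2, C3, C5, C6, C8, C4, and back to C2. The shape there is exo.

Now the two molecules. The diene is `C1CC1/[CH:6]=[CH:5]/[CH:3]=[CH2:2]`. C2 is its methylene end. C6 is the other end and carries the cyclopropyl group. The alkene partner is `N#C/[CH:4]=[CH:8]/Cl`. C4 bears the cyano group, C8 bears the chlorine.

I go through the bonds one at a time. C2-C4 forms. C6-C8 forms. That makes two new bonds, one at either end of the diene. C2-C3 drops to a single bond. C5-C6 drops to a single bond. C4-C8 drops to a single bond. C3-C5 rises to a double bond. The product is `N#C[C@H]1CC=C[C@H](C2CC2)[C@@H]1Cl`, a cyclohexene. In it the carbon with the cyano group sits next to the methylene carbon, and the carbon with the chlorine sits next to the carbon with the cyclopropyl group. I am satisfied with the bookkeeping.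

Next I need energies, and I fix the convention before I quote anything: the level is B3LYP-D3(BJ)/def2-SVP in the gas phase and the energies are given in electronic energy, unless something else is named; a barrier is counted from the separated molecules. The saddle point and the minima on both sides were optimised at that level. Every other level is a single point on those geometries.

What is open? How high is the barrier at each level? What does each level give for the reaction energy? By how much does each other level differ from the geometry's own?

Barriers come before anything else. According to the calculation, the barrier in electronic energy above the separated molecules in the gas phase, always with the saddle point and the minima on both sides as optimised at B3LYP-D3(BJ)/def2-SVP, comes to 13.0 kcal/mol at B3LYP-D3(BJ)/def2-SVP, 16.5 kcal/mol at B3LYP-D3(BJ)/def2-TZVP, 18.2 kcal/mol at M06-2X/def2-TZVP and 17.1 kcal/mol at ωB97X-D/def2-SVP.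

Then the reaction energies, in the same order of levels. The geometry's own level has a reaction energy in electronic energy between the separate, relaxed molecules of the two sides at B3LYP-D3(BJ)/def2-SVP in the gas phase that comes to -44.8 kcal/mol. With the other basis set I find a reaction energy in electronic energy between the separate, relaxed molecules of the two sides at B3LYP-D3(BJ)/def2-TZVP//B3LYP-D3(BJ)/def2-SVP in the gas phase that comes to -37.0 kcal/mol. The next level yields a reaction energy in electronic energy between the separate, relaxed molecules of the two sides at M06-2X/def2-TZVP//B3LYP-D3(BJ)/def2-SVP in the gas phase that comes to -44.7 kcal/mol. The remaining level comes with a reaction energy in electronic energy between the separate, relaxed molecules of the two sides at ωB97X-D/def2-SVP//B3LYP-D3(BJ)/def2-SVP in the gas phase that comes to -52.7 kcal/mol.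

Now the shifts of the barrier against the geometry's own level, again in that order. For the basis set, going from B3LYP-D3(BJ)/def2-SVP to B3LYP-D3(BJ)/def2-TZVP//B3LYP-D3(BJ)/def2-SVP, in electronic energy in the gas phase, raises the barrier, counted from the separated molecules, by 3.5 kcal/mol. On to the next name: going from B3LYP-D3(BJ)/def2-SVP to M06-2X/def2-TZVP//B3LYP-D3(BJ)/def2-SVP, in electronic energy in the gas phase, raises the barrier, counted from the separated molecules, by 5.2 kcal/mol. One level is left, and going from B3LYP-D3(BJ)/def2-SVP to ωB97X-D/def2-SVP//B3LYP-D3(BJ)/def2-SVP, in electronic energy in the gas phase, raises the barrier, counted from the separated molecules, by 4.0 kcal/mol.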